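Start with the groups around the reacting atoms, and read them off this drawing: `C[C:3](=[O:7])[N:5](C)[Si:1](C)(C)C(F)(F)F>>C/[C:3]([O:7][Si:1](C)(C)C(F)(F)F)=[N:5]\C`. As drawn, from left to right, this step is a 1,3-shift of a silyl group from nitrogen to oxygen.

What do you have on the left? An amide whose nitrogen carries a silyl group. C3 bears a methyl group and a double bond to O7, and its third partner is N5. N5 has a methyl group of its own, and it is joined to Si1 as well. And what sits on silicon? Si1 carries two methyl groups and a trifluoromethyl group, and N5 is its fourth partner. You will notice that N5 and O7 are both bonded to C3, which stands between them in a chain of three atoms.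

What do you have on the right? A silyl imidate, an isomer of the left-hand molecule. Here O7 is the atom joined to Si1 and to C3, and N5 has only C3 and its methyl group as partners. Which bond is new on the product side? Si1-O7 forms. Which one is gone? Si1-N5 breaks. Now look inside the chain: N5-C3 rises to a double bond, and C3-O7 drops to a single bond.

Each reaction energy is taken between the reactant and the product, each at its lowest located minimum; the geometries come from B3LYP-D3(BJ)/def2-SVP and stay the same at both levels; electronic energies in the gas phase are used throughout. The reaction energy of this step is 6.2 kcal/mol at B3LYP-D3(BJ)/def2-SVP, 3.6 kcal/mol at B3LYP-D3(BJ)/def2-TZVP: a shift of -2.6 kcal/mol. In this class, with 198 steps counted, shifts run from -2.3 kcal/mol to -1.5 kcal/mol in eight cases of ten, with a median of -1.7 kcal/mol; this step, one of those counted, lies under that span. For a further step of this class, its reaction energy at B3LYP-D3(BJ)/def2-SVP less 1.7 kcal/mol stands for the one at B3LYP-D3(BJ)/def2-TZVP, with a margin of 0.6 kcal/mol, that span's farthest reach from its median; the margin is on the shift between the two levels alone, not on how accurate either level is. Worked on this step, 6.2 kcal/mol less 1.7 kcal/mol makes 4.5 kcal/mol; the calculation at B3LYP-D3(BJ)/def2-TZVP has 3.6 kcal/mol; the difference, 0.9 kcal/mol, is outside the margin.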